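Notes for later, starting from the drawing: `Brc1ccc([C:8]2=[CH:3][C@H:9]3[CH:4]=[CH:2][C@@H:10]2[CH2:1][CH2:7]3)cc1>>Brc1ccc(-[c:8]2[cH:3][cH:9][cH:4][cH:2][cH:10]2)cc1.[CH2:1]=[CH2:7]`. The bromophenyl group sits on C8 and is the only substituent on the carbons that take part; bromine stands para to the link, on a ring with no labelled atoms. C3, C4 and C2 each bear one hydrogen, the bridgeheads C9 and C10 bear one hydrogen each, and C1 and C7 are methylene carbons.

As drawn, from left to right, this step is a retro-Diels-Alder loss of an alkene from a bicyclooctadiene to an arene.

The skeleton: C9 and C10 are joined by three two-carbon bridges. C3-C8 is drawn double, C2-C4 is drawn double, and C1-C7 is drawn single. Any two bridges plus both bridgeheads make a six-membered ring. C9 holds C3, C4 and C7; C10 holds C8, C2 and C1. C8 with its bromophenyl group is therefore bonded directly to bridgehead C10, and C3 to bridgehead C9. The alkene bridge C2-C4 carries hydrogens alone.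

Now the changes. C9-C7 breaks and C10-C1 breaks, so the saturated bridge is cut off at both ends. No new bond between separate atoms forms as drawn. C1-C7 rises to a double bond. Those two carbons make up ethene, `C=C`, with two hydrogens on each. In the remaining ring, C9-C3, C9-C4, C8-C10 and C10-C2 gain double-bond character, while C3-C8 and C2-C4, double as drawn, drop to the bond order of a benzene ring.

New in `Brc1ccc(-[c:8]2[cH:3][cH:9][cH:4][cH:2][cH:10]2)cc1` is that benzene ring, made of C8, C3, C9, C4, C2 and C10. C8 still bears the bromophenyl group, and the other five ring carbons bear one hydrogen each.

B3LYP-D3(BJ)/def2-SVP, gas phase, for energies, geometries and harmonic frequencies alike; in this class one molecule passes through the saddle point, and both barriers count from the reactant at its lowest located minimum. Added here is the change in zero-point energy, the energy that a molecule's vibrations keep even at absolute zero. This reaction's barrier: 29.4 kcal/mol in electronic energy, 26.7 kcal/mol with zero-point energy; the correction is -2.7 kcal/mol. 113 reactions of the class are counted: their median correction is -2.7 kcal/mol, and four of five run from -3.0 kcal/mol to -2.5 kcal/mol. Among these reactions a correction of -2.7 kcal/mol brought the electronic barrier to the one with zero-point energy, within a margin of 0.3 kcal/mol, in at least four cases in five. For this reaction the median correction gives 26.7 kcal/mol, the computed barrier 26.7 kcal/mol: a gap of 0.0 kcal/mol, inside the margin.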